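We start at the board with two drawings: `C[C:11](C)=[C:3](N)/[CH:10]=[CH:4]\N` for the first reaction, then `CC1(O)C[C:9](C)(O)[C:8]1(N)[OH:12]` for the second reaction.

Take the chain. It is a run of four carbons, C11, C3, C10 and C4, and it holds two double bonds: C3-C11 at one end, C10-C4 at the other, with the single bond C3-C10 between them. Two methyl groups sit on C11. One amino group sits on C3, and another sits on C4. The drawing places C3 and the amino group of C4 on the same side of the double bond C10-C4. Neither C11 nor C3 carries a hydrogen. C10 and C4 carry one each, and the other hydrogens of this structure belong to the two methyl groups and the two amino groups.

Now the ring. Here four carbons already form a closed ring, and C8 and C9 are neighbours in it. C8 bears an amino group and the hydroxyl group O12-H12. C9 bears a methyl group and a hydroxyl group. Going on round the ring from C9, we meet a methylene carbon, then a carbon with a methyl group and a hydroxyl group of its own, and that carbon is bonded back to C8. Counting groups, this structure has three hydroxyl groups, one amino group and two methyl groups. Its hydrogens sit on those groups and on the methylene carbon, while C8 and C9 carry none.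

Next we draw the other ends of the arrows: `C[C:11]1(C)[C:3](N)=[CH:10][C@H:4]1N` closes the first reaction, and `CC(O)(C[CH:9](C)O)[C:8](N)=[O:12]` closes the second.

Back to the chain. C11-C4 forms, and the two ends of the chain are joined. That new bond closes a ring of four carbons, made of C11, C3, C10 and C4. C3-C11 drops to a single bond. C3-C10 rises to a double bond. C10-C4 drops to a single bond. One bond forms here and none breaks, and every hydrogen stays on the atom that carries it at the start. What is new at the end is the ring itself, with one double bond in it and an amino group on that double bond. C11 now holds its two methyl groups beside two ring bonds. C4 has four different neighbours, namely hydrogen, nitrogen, C10 and C11, and the drawing gives that centre a definite handedness.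

Back to the ring. C9-C8 breaks, and the ring is open. O12-H12 breaks as well. C9-H12 forms, and the hydrogen that began on oxygen ends on carbon. C8-O12 rises to a double bond. Two bonds break here and one forms. What is new at the end is an amide group: C8 carries the amino group and a double bond to O12. C9 now bears the former H12 beside its methyl group and its hydroxyl group. The whole product is an open chain.

Side by side, one drawing makes a ring of four carbons and the other opens one. Each structure has six carbons, two methyl groups and at least one amino group. The chain holds no oxygen, the ring holds three oxygen atoms, and the two differ in much else, as the drawings show. In each reaction the reacting atoms at the transition state form a ring of four atoms. Looking over the atoms at the changing bonds on our board, we note that one or more of the bonds that form or break in the second reaction end at a hydrogen atom, in the first reaction none does; both start from one molecule and end as one; the two are paired because their electronic barriers lie within 5.0 kcal/mol, their heavy atoms within three, they share no molecule and are not of one class.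

Each barrier is counted from the minimum at the reactant end of the path; all stand at ωB97M-V/def2-TZVP on geometries from B3LYP-D3(BJ)/def2-SVP in the gas phase. A frequency calculation at B3LYP-D3(BJ)/def2-SVP gives the zero-point and thermal terms; the temperature is 298.15 K.

The first reaction's barrier in kcal/mol: electronic energy 54.0; with zero-point energy 52.2; enthalpy 51.9; free energy (harmonic, 1 atm) 52.7; free energy (low modes after Grimme, 1 M) 52.6.

From electronic energy to free energy, the second reaction's barrier in kcal/mol reads 58.9 (electronic energy), 55.4 (zero-point energy added), 55.1 (enthalpy), 55.1 (free energy, harmonic, 1 atm), 55.4 (free energy, low modes after Grimme, 1 M).

From 1 atm to 1 M neither free-energy barrier moves: in each reaction one species becomes one saddle point. The low modes' treatment after Grimme moves the first reaction's barrier by -0.1 and the second's by +0.3 kcal/mol in the last step, apart from the standard state.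

In electronic energy the second reaction's barrier is the higher by 4.9 kcal/mol, in free energy (low modes after Grimme, 1 M) by 2.8 kcal/mol: the gap has shrunk by 2.1 kcal/mol. Zero-point energy changes the first reaction's barrier less the second's by +1.7, the step to enthalpy by 0.0, the step to free energy by +0.8 and the last step by -0.4 kcal/mol; a plus raises the first reaction's barrier against the second's. Of the four steps zero-point energy moves the gap most; among pairs of this kind (a hydrogen at the changing bonds in one reaction alone; both from one molecule to one) chosen as this one is, computed alike, in which one step leads at all, it is that step in 74 of every 100. Zero-point energy shifts the second reaction's barrier by -3.5 and the first reaction's by -1.8 kcal/mol; the lower of the two steps is the second reaction's.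

O12-H12, the bond that breaks at the hydroxyl group of the second reaction's ring, sits on C8, the ring carbon that also bears the amino group. Counted off the drawings, the first reaction has twelve bonds to hydrogen at its start and the second thirteen. The first reaction has twelve modes above 2,500 cm-1 in the reactant and twelve at the saddle point; the second has thirteen and twelve; in both the first count equals the number of bonds to hydrogen atoms; O12-H12, the one bond to hydrogen that breaks in the second reaction, stands beside one such mode that is missing at its saddle point; the first reaction has no bond to hydrogen that breaks and keeps every such mode. The first reaction's zero-point step has -0.5 from the modes above 2,500 cm-1 and -1.3 kcal/mol from all other modes together, the second's -6.1 and +2.6 kcal/mol: the part of the modes above 2,500 cm-1 is the lower in the second reaction. The zero-point step is the lower where a hydrogen is among the atoms whose bonds form or break, as in 79 of 100 pairs of this kind; here every pair of the kind is counted, whichever step leads, and only the two zero-point steps are compared. The modes above 2,500 cm-1 are the stretches of the bonds to hydrogen; in the second reaction the hydrogen whose bond breaks has no such stretch at the saddle point, and that stretch's zero-point energy comes off the barrier; all other modes together close again 3.9 kcal/mol of the gap of 5.6 kcal/mol that the modes above 2,500 cm-1 put between the two zero-point steps.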